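Start with the ring of reacting atoms at the transition state of this reaction, `[CH2:3]=[S+:8][O-:4].CC(C)(C)C(=O)[CH:7]=[CH2:1]>>CC(C)(C)C(=O)[C@H:7]1[CH2:3][S:8][O:4][CH2:1]1`: five atoms, C3, S8, O4, C1 and C7, and each bond that changes is a bond of that ring. What do you have on the left? `[CH2:3]=[S+:8][O-:4]` is a chain of three heavy atoms: the methylene carbon C3 stands double-bonded to S8, S8 bears a formal positive charge, and O4 at the other end bears a formal negative charge. Its partner, `[CH2:1]=[CH:7]C(=O)C(C)(C)C`, has a carbon-carbon double bond between the methylene carbon C1 and C7, and C7 carries a carbonyl group with a tert-butyl group on it.

Which atoms meet? You have two ends on the chain, C3 and O4, and two ends on the double bond, C1 and C7. As drawn, C3 pairs with C7 and O4 pairs with C1; the other pairing, C3 with C1 and O4 with C7, is a different product and is not the one in front of you. So C3-C7 forms, O4-C1 forms, and these are the two new bonds of the step.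

And the double bonds you began with? C3-S8 drops to a single bond, and C7-C1 drops to a single bond. Now read the product, `CC(C)(C)C(=O)[C@@H:7]1[CH2:1][O:4][S:8][CH2:3]1`, around its ring: C7 is joined to C3, C3 to S8, S8 to O4, O4 to C1, and C1 to C7. S8 and O4 bear no formal charge in it. Where is the carbonyl group? It stays on C7, and none of its bonds appears among those that change; C7 keeps its one hydrogen, and C1 and C3 stay methylene carbons. The saddle point between these structures is exo, with the carbonyl group s-cis to the reacting C7-C1 double bond.

How high is the barrier to this ring closure? Energies are electronic, at B3LYP-D3(BJ)/def2-SVP; the barrier is counted from the complex of the two partners; each number in a solvent rests on single points at the gas-phase geometries and is set against the gas phase; 0.5 kcal/mol or less counts as about the same. For this step the calculation finds a barrier of 14.2 kcal/mol in the gas phase. With the conductor-like model, acetonitrile lowers the barrier by 0.6 kcal/mol; toluene lowers it by 0.2 kcal/mol: the second counts as about the same as in the gas phase. With SMD, acetonitrile lowers the barrier by 1.6 kcal/mol; toluene lowers it by 1.1 kcal/mol. The two continuum models part most for acetonitrile: SMD gives a barrier 1.0 kcal/mol lower than the conductor-like model. The charges are IAO charges. The labelled atoms are the methylene carbon C3, the sulfur S8 and the oxygen O4 of the chain and the alkene carbons C1 and C7 of its partner: C3-C7 and O4-C1 form, and C3-S8 and C7-C1 drop to single bonds. Signs aside, the labelled atoms bear 0.47 e less charge at the transition state than at the reactant end of the path. Of every 100 steps computed alike whose labelled atoms bear over 0.10 e less charge, signs aside, at the transition state, acetonitrile in the conductor-like model lowers the barrier in 30, leaves it about the same in 35 and raises it in 35: this step is one of the 30 with the lower barrier; in SMD acetonitrile lowers this step's barrier. Oxidised sulfur needs a larger basis than def2-SVP. This step's gas-phase barrier is better taken from ωB97M-V/def2-TZVP, which on the same geometries gives 22.1 kcal/mol.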